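The forecaster's first thought on seeing the structures would go to the sulfur and to the carbon that carries the bromine. The step as drawn is `CC(=O)OCC[S:2]C.C[CH2:3][Br:5]>>CC(=O)OCC[S@@+:2](C)[CH2:3]C.[Br-:5]`. The step drawn here, read from left to right, is a bimolecular alkylation of a sulfide by an alkyl halide to a sulfonium salt. Partner A is `C[S:2]CCOC(C)=O`, which bears S2, and partner B is `C[CH2:3][Br:5]`, which bears C3 and Br5. In partner A, S2 carries a methyl group and a two-carbon chain that ends at the oxygen of an ester group. In partner B, C3 carries a methyl group and Br5. S2-C3 forms and C3-Br5 breaks. On the right of the arrow S2 has three carbon neighbours and a positive charge, and Br5 stands alone as an anion.

The forecaster pictured S2 attacking C3 from the side opposite Br5. It reasoned that the sulfur should be a moderately strong nucleophile and a good match for a carbon with a heavy leaving group. The forecaster expected the ester oxygen to dampen the sulfur only slightly because it stands two carbons away. The ester group was thought to leave the mechanism unchanged. The forecaster expected the methyl group on C3 to nudge the barrier up slightly. Bromide should be a good leaving group, and breaking its bond should not be very costly. The forecaster reasoned that the surrounding medium should stabilize the emerging ions. From these points the forecaster inferred a single figure for the barrier. The forecaster pictured C3-Br5 as stretched appreciably at the transition state and S2-C3 as still long. It guessed a length for each bond. The forecaster judged that both bonds should have stretched to a similar fractional degree. The forecaster concluded that the transition state should be central.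

The discussion now turns to the calculation, taken one quantity at a time. The opening question is the shape of the path. Along the path the bonds change in one stage, and the transition state carries a single imaginary frequency of 372i cm-1. Two bonds share the motion of that mode. S2-C3 makes up 55% of the stretching of the two forming and breaking bonds in the imaginary mode, and C3-Br5 makes up 45% of the stretching of the two forming and breaking bonds in the imaginary mode.

How long are these two bonds at the top of the path? The path ends with S2-C3 measuring 1.84 Å at the product end of the path, and the transition state has S2-C3 measuring 2.52 Å at the transition state. The forecast of 2.35 Å for S2-C3 was 0.17 Å too short. For the other bond, the path opens with C3-Br5 measuring 2.00 Å at the reactant end of the path, and the transition state has C3-Br5 measuring 2.56 Å at the transition state. The forecast of 2.45 Å for C3-Br5 was 0.11 Å too short, which counts as a hit.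

Lengths are one measure of progress, and bond orders are another. Their terms need defining, along with those of the charges: the charges are IAO charges and the bond orders are of Wiberg's kind, in the IAO basis, at B3LYP-D3(BJ)/ma-def2-SVP (with p functions on hydrogen). The transition state has S2-C3 with a bond order of 0.37 at the transition state and C3-Br5 with a bond order of 0.43. Set against the two ends of the path, S2-C3 has made 39% of its change in bond order, and C3-Br5 has made 55% of its change in bond order. The two forming and breaking bonds have made 47% of their change in bond order on average, and the step shows a synchronicity of 0.82 at the transition state. The blind forecast that the transition state would be central holds: the transition state is central.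

Each atom's charge comes next, at two places on the path. The sulfur begins as S2 with a charge of 0.03 e at the reactant end of the path and appears in the saddle region as S2 with a charge of 0.25 e at the transition state. The central carbon begins as C3 with a charge of -0.23 e at the reactant end of the path and appears there as C3 with a charge of -0.11 e at the transition state. The bromine begins as Br5 with a charge of -0.15 e at the reactant end of the path and appears there as Br5 with a charge of -0.64 e at the transition state.

The remaining quantities are energies, and their convention comes here: barriers are counted from the complex of the two partners; unless something else is named they are given in electronic energy, in a conductor-like polarizable continuum model of acetonitrile, at B3LYP-D3(BJ)/def2-TZVP//B3LYP-D3(BJ)/ma-def2-SVP (with p functions on hydrogen); the geometries were optimised in that medium too. The frontier orbitals of the two partners open this part of the discussion. Partner A has the HOMO of partner A at -6.3 eV at B3LYP-D3(BJ)/ma-def2-SVP (with p functions on hydrogen) and the LUMO of partner A at -0.3 eV at B3LYP-D3(BJ)/ma-def2-SVP (with p functions on hydrogen). Partner B has the HOMO of partner B at -7.8 eV at B3LYP-D3(BJ)/ma-def2-SVP (with p functions on hydrogen) and the LUMO of partner B at -0.5 eV at B3LYP-D3(BJ)/ma-def2-SVP (with p functions on hydrogen). Across the two partners, the gap from the HOMO of partner B to the LUMO of partner A at B3LYP-D3(BJ)/ma-def2-SVP (with p functions on hydrogen), 7.4 eV, is larger than the gap from the HOMO of partner A to the LUMO of partner B at B3LYP-D3(BJ)/ma-def2-SVP (with p functions on hydrogen), 5.8 eV.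

The energy of the transition state can also be divided between the partners. The electronic distortion energy of partner A at B3LYP-D3(BJ)/ma-def2-SVP (with p functions on hydrogen) in a conductor-like polarizable continuum model of acetonitrile, 1.6 kcal/mol, is smaller than that of partner B, 22.1 kcal/mol. Set against these two costs stands an electronic interaction energy of -11.9 kcal/mol between the two distorted partners at the transition state at B3LYP-D3(BJ)/ma-def2-SVP (with p functions on hydrogen) in a conductor-like polarizable continuum model of acetonitrile. The 1.6 kcal/mol of electronic energy to distort partner A, the 22.1 kcal/mol of electronic energy to distort partner B and the electronic interaction energy of -11.9 kcal/mol between them add up to the barrier of 11.8 kcal/mol in electronic energy above the separated molecules at B3LYP-D3(BJ)/ma-def2-SVP (with p functions on hydrogen) in a conductor-like polarizable continuum model of acetonitrile.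

Two figures close the account of the step. For the whole step the calculation has a reaction energy in electronic energy between the minima at the two ends of the path at B3LYP-D3(BJ)/def2-TZVP//B3LYP-D3(BJ)/ma-def2-SVP (with p functions on hydrogen) in a conductor-like polarizable continuum model of acetonitrile that comes to -10.0 kcal/mol. What remains is the climb itself, and the calculation gives a barrier of 15.0 kcal/mol in electronic energy above the complex of the two partners at B3LYP-D3(BJ)/def2-TZVP//B3LYP-D3(BJ)/ma-def2-SVP (with p functions on hydrogen) in a conductor-like polarizable continuum model of acetonitrile. The blind forecast of 22.0 kcal/mol for the barrier in electronic energy above the complex of the two partners at B3LYP-D3(BJ)/def2-TZVP//B3LYP-D3(BJ)/ma-def2-SVP (with p functions on hydrogen) in a conductor-like polarizable continuum model of acetonitrile was 7.0 kcal/mol too high.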